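`C[N:1]([C:7](c1ccncc1)=[O:3])[SiH:5](C)C>>C/[N:1]=[C:7](\c1ccncc1)[O:3][SiH:5](C)C`

`C[N:1]([C:7](C(F)F)=[O:3])[SiH:5](C)C>>C/[N:1]=[C:7](\C(F)F)[O:3][SiH:5](C)C`

The two reactions drawn here belong to one class: read from left to right, each is a 1,3-shift of a silyl group from nitrogen to oxygen.

In both reactions the working part stays the same: an amide in which C7 is double-bonded to O3 and single-bonded to N1. N1 carries a methyl group and a dimethylsilyl group, and Si5 holds two methyl groups and one hydrogen. The 4-pyridyl member and the difluoromethyl member make and break the same bonds: Si5-O3 forms and Si5-N1 breaks. The silyl group leaves the nitrogen for the oxygen of the amide. In the same step, N1-C7 rises to a double bond and C7-O3 drops to a single bond. The one group that differs stands directly on C7. The 4-pyridyl member has a pyridine ring there, joined through the ring carbon opposite the ring nitrogen. The difluoromethyl member has a carbon bearing two fluorines and one hydrogen. C7 keeps its three neighbours, and the changed group takes part in neither the bond that forms nor the bond that breaks. In each product, N1 holds its methyl group and is double-bonded to C7, while C7 bears the changed group and O3, and O3 now carries the dimethylsilyl group.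

Either member's barrier starts from the reactant at its lowest located minimum; electronic energy and the level B3LYP-D3(BJ)/def2-SVP apply to every barrier here; both media use one set of geometries, optimised in the gas phase; at 1.0 kcal/mol or less a gap counts as too close to call.

In the gas phase the barrier is 14.9 kcal/mol for the 4-pyridyl member and 18.4 kcal/mol for the difluoromethyl member; between the two lies a gap of 3.5 kcal/mol, the 4-pyridyl member being the lower.

The 4-pyridyl member's barrier stands at 15.9 kcal/mol and the difluoromethyl member's at 19.4 kcal/mol in a conductor-like polarizable continuum model of acetonitrile; the gap is 3.5 kcal/mol, and the lower barrier is the 4-pyridyl member's.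

Set against the gas phase, the conductor-like model of acetonitrile moves the 4-pyridyl member's barrier by +1.0 kcal/mol and the difluoromethyl member's by +1.0 kcal/mol: taken as the difluoromethyl member's barrier less the 4-pyridyl member's, the gap is +3.5 kcal/mol before the change and after, the same to the tenth.

For the 244 pairs counted in this class, which 171 reactions make up, a barrier's move has a median size of 0.8 kcal/mol, a gap's move one of 0.2 kcal/mol, and eight of ten gaps move by no more than 0.5 kcal/mol; counted over the 162 pairs whose gap is called in the gas phase: the same order in the conductor-like model of acetonitrile in 152, the other order in none, too close to call in 10; this pair is one of those counted.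

Turning to a further pair of the class, carry the gap over from the gas phase to the conductor-like model of acetonitrile unchanged and allow 0.5 kcal/mol, which covers eight cases of ten; against a gap's 0.2 kcal/mol, a barrier's own median move is 0.8 kcal/mol: twice as much or more; these numbers leave aside how near the continuum model comes to the truth.

This pair's own move of the gap, 0.0 kcal/mol, lies within the 0.5 kcal/mol that covers eight cases of ten; the order of the two holds, with the 4-pyridyl member the lower in the gas phase as in the conductor-like model of acetonitrile.

How often such an estimate holds was counted on some computed cases of the class; for further cases it may hold less often.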